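Student: isoprene and N-methylmaleimide can meet in an endo or an exo way; how high is each barrier, and what sets the two saddle points apart?

Start with what the drawings tell you. The diene is `C[C:7]([CH:6]=[CH2:1])=[CH2:3]`. Its chain runs C1, C6, C7, C3, with methylene groups at both ends, a hydrogen on C6 and a methyl group on C7. The other molecule is `CN1C(=O)[CH:4]=[CH:5]C1=O`, a ring of five atoms in which the alkene carbons C4 and C5 each carry a carbonyl group, and the two carbonyl groups are joined through a nitrogen that bears a methyl group. Written out, the reaction is `C[C:7]([CH:6]=[CH2:1])=[CH2:3].CN1C(=O)[CH:4]=[CH:5]C1=O>>CN1C(=O)[C@@H:4]2[CH2:1][CH:6]=[C:7](C)[CH2:3][C@@H:5]2C1=O`. C1-C4 forms and C3-C5 forms. C6-C7 rises to a double bond. C1-C6 drops to a single bond, and the same words apply to C7-C3 and to C4-C5. At the transition state the reacting atoms form a ring of six atoms. Both ways of approach change the same bonds and are drawn with the same product, `CC1=CC[C@H]2C(=O)N(C)C(=O)[C@H]2C1`. They go by the names endo and exo.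

Now for what somebody would say with only these drawings in hand. The forecaster reasoned that the endo arrangement would bring the two carbonyl groups into contact with the diene backbone. It reasoned that this contact should stabilise the endo transition state. The forecaster thought that the methyl group on C7 would add attraction in the endo geometry. The exo arrangement was expected to lack these contacts and to offer nothing in return. The forecaster argued that the methyl group would act on both barriers alike and would leave their order unchanged. The forecaster expected that the endo path would have the lower barrier, by a gap that it also put a figure on.

A word on conventions: energies are given in electronic energy at ωB97M-V/def2-TZVP//B3LYP-D3(BJ)/def2-SVP in the gas phase, unless something else is named, and a barrier is counted from the separated molecules. On the order of the two barriers, the blind forecast that the endo path would have the lower barrier holds: the barrier in electronic energy above the separated molecules at ωB97M-V/def2-TZVP//B3LYP-D3(BJ)/def2-SVP in the gas phase on the endo path, 11.2 kcal/mol, is lower than that on the exo path, 15.4 kcal/mol. The blind forecast of 2.0 kcal/mol for the gap by which the endo path would lie below the other, both barriers taken in electronic energy above the separated molecules at ωB97M-V/def2-TZVP//B3LYP-D3(BJ)/def2-SVP in the gas phase, came out 2.2 kcal/mol too small.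

With both barriers on a common zero, the calculation's verdict is that the endo path is favoured over the exo path, of the paths computed. Stated as a difference, the barrier in electronic energy above the separated molecules at ωB97M-V/def2-TZVP//B3LYP-D3(BJ)/def2-SVP in the gas phase of the exo path lies 4.2 kcal/mol above that of the endo path.

Next, the end of each path. In the calculation, the reaction energy in electronic energy between the separate, relaxed molecules of the two sides at ωB97M-V/def2-TZVP//B3LYP-D3(BJ)/def2-SVP in the gas phase on the endo path, -52.2 kcal/mol, is lower than that on the exo path, -49.9 kcal/mol.

Then the geometry of the saddle points. In the optimised endo structure, C1-C4 at the endo transition state, 2.32 Å, is longer than C3-C5, 2.26 Å. For its rival, C3-C5 at the exo transition state, 2.26 Å, is shorter than C1-C4, 2.31 Å. To speak of how far bonds have come we need a definition: by bond order is meant the Wiberg bond order in the IAO basis, at B3LYP-D3(BJ)/def2-SVP. On that measure, at the endo transition state, C3-C5 and C1-C4 are about equally far along, and at the exo transition state, C3-C5 and C1-C4 are about equally far along. As for the place of the saddle point along the path, the transition state is early in both paths. Setting the two side by side, the two paths are about the same in the C1-C4 distance, the C3-C5 distance, the share of its change in bond order that C1-C4 has made and the share of its change in bond order that C3-C5 has made, all at the transition state.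

Finally, you can look at the barriers at the level of the geometries themselves, where the barrier in electronic energy above the separated molecules at B3LYP-D3(BJ)/def2-SVP in the gas phase on the endo path, 4.0 kcal/mol, is lower than that on the exo path, 8.8 kcal/mol.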